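Notes to self, bonds to make and break by label, starting from `C1CC1[N+:9](=[CH2:8])[O-:1].C[C:7]1=[CH:3]C1>>C[C@@:7]12C[C@@H:3]1[CH2:8][N:9](C1CC1)[O:1]2`.

The step drawn here, read from left to right, is a 1,3-dipolar cycloaddition of a nitrone to an alkene. The ring that holds the reacting double bond sits under the dipole's middle atom, and the group on that ring's reacting carbon points away from that atom.

C8-C3 and O1-C7 are the two new bonds on the product side. C8-N9 drops to a single bond and C3-C7 drops to a single bond, and with that both drawn double bonds are gone.

Left side: the nitrone. N9 carries the positive charge and O1 the negative one, C8 is a methylene end, and the remaining substituent on N9 is a cyclopropyl ring. Right side: methylcyclopropene, a three-membered ring holding the double bond between C3 and C7. C7 bears the methyl group, C3 bears one hydrogen, and the third ring atom is a methylene carbon bonded to both.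

Product side: one bicyclic molecule with no formal charges. Its new five-membered ring runs O1, N9, C8, C3, C7 and shares C3-C7 with the three-membered ring. C7 carries O1 beside its methyl group, and C3 carries C8 beside its hydrogen. Both C7 and C3 are drawn with a defined configuration.

One set of geometries, optimised at B3LYP-D3(BJ)/def2-SVP, serves both levels; electronic energies in the gas phase are used throughout; reaction energies are differences between the separate, relaxed molecules of the two sides. For this step the calculation gives a reaction energy of -55.5 kcal/mol at M06-2X/def2-TZVP and of -58.8 kcal/mol at ωB97M-V/def2-TZVP, a shift of -3.3 kcal/mol. Among the 482 steps counted for this class, shifts run from -2.5 kcal/mol to -0.8 kcal/mol in eight cases of ten, with a median of -1.6 kcal/mol; not among those counted, this step lies under that span. For a further step of this class, the class's rule gives its reaction energy at ωB97M-V/def2-TZVP as the one at M06-2X/def2-TZVP less 1.6 kcal/mol, with a margin of 0.9 kcal/mol (how far the span above reaches from its median); the margin tells how well the one level can stand in for the other in this class, not how accurate either is. This step by the rule: -55.5 kcal/mol less 1.6 kcal/mol comes to -57.1 kcal/mol; the calculation at ωB97M-V/def2-TZVP has -58.8 kcal/mol, a gap of 1.7 kcal/mol, outside the margin.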